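`CC(C)(C)/[CH:8]=[CH:2]/[CH2:6][N:1]=[N+:3]=[N-:9]>>CC(C)(C)[C@@H:8]([CH:2]=[CH2:6])[N:9]=[N+:3]=[N-:1]`

`c1ccc(/[CH:8]=[CH:2]/[CH2:6][N:1]=[N+:3]=[N-:9])cc1>>c1ccc([C@H:8]([N:9]=[N+:3]=[N-:1])[CH:2]=[CH2:6])cc1`

The pair shown is made of two reactions of a single class: each time, from left to right as drawn, a [3,3]-sigmatropic shift of an allylic azide (Winstein rearrangement).

The single change between the two structures is the group on C8: a tert-butyl group in the tert-butyl member, a phenyl group in the phenyl member. On the left-hand side of each reaction stands an open-chain allylic azide. Its three-nitrogen chain N1, N3, N9 is attached through N1 to the methylene carbon C6, C6 is singly bonded to C2, and C2 is doubly bonded to C8. On the right-hand side stands an isomeric azide with a terminal alkene. Its nitrogen chain is attached through N9 to C8, and N1 is the free end of the chain. The right-hand side has the new bond N9-C8, and the bond N1-C6 is gone. C2-C8 drops to a single bond, and C6-C2 rises to a double bond. The changed group stands on C8 on both sides, directly on an atom whose bonds change. On the left-hand side C8 is an alkene carbon bearing that group and one hydrogen. On the right-hand side C8 is a stereocentre bearing that group, one hydrogen, N9 and C2.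

Structures are not part of the comparison: reactants and products are those optimised at B3LYP-D3(BJ)/def2-SVP for both levels; for both members the reaction energy is taken between the reactant and the product, each at its lowest located minimum, right-hand side less left-hand side; gas phase and electronic energy are common to the four reaction energies; a difference of 1.0 kcal/mol or less is too close to call; above that, the lower reaction energy is the more negative or less positive one.

Taken at B3LYP/def2-SVP, the reaction energy is 1.8 kcal/mol in the tert-butyl member's case and 6.0 kcal/mol in the phenyl member's; the tert-butyl member's reaction energy is the lower of the two, by 4.2 kcal/mol.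

The reaction energies at B3LYP-D3(BJ)/def2-SVP are 0.1 kcal/mol (the tert-butyl member) and 4.1 kcal/mol (the phenyl member): a difference of 4.0 kcal/mol, and the tert-butyl member lies lower.

The phenyl member's reaction energy less the tert-butyl member's equals the energy of an exchange on paper, in which the phenyl member's reaction runs forwards and the tert-butyl member's backwards.

The step from B3LYP/def2-SVP to B3LYP-D3(BJ)/def2-SVP changes the reaction energy of the tert-butyl member by -1.7 kcal/mol and that of the phenyl member by -1.9 kcal/mol; the difference reads +4.2 kcal/mol at B3LYP/def2-SVP and +4.0 kcal/mol at B3LYP-D3(BJ)/def2-SVP and so changes by 0.2 kcal/mol.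

In this class, where 107 pairs of 83 reactions are counted, a reaction energy shifts by 0.6 kcal/mol in the median, a difference by 0.4 kcal/mol (sizes only); eight in ten differences change by 0.9 kcal/mol at most; a lower member is named at B3LYP/def2-SVP in 82 pairs; at B3LYP-D3(BJ)/def2-SVP that member stays lower in 78, gives way in 1, and the call is too close in 3; this pair is one of the pairs counted for the class.

Looking ahead to the next pair of this class, take the difference at B3LYP-D3(BJ)/def2-SVP to be its value at B3LYP/def2-SVP: within 0.9 kcal/mol of that value eight times out of ten; the ranking is kept in 78 of 82 ranked pairs; single reaction energies are shifted more, but less than twice as much: 0.6 kcal/mol against 0.4 kcal/mol in the median; the counts compare one setting with the other and give no verdict on either level.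

Carried over unchanged, this pair's difference would be off by 0.2 kcal/mol, within the 0.9 kcal/mol allowed; at B3LYP/def2-SVP as at B3LYP-D3(BJ)/def2-SVP, the lower reaction energy belongs to the tert-butyl member.

How often such an estimate holds was counted on some computed cases of the class; for further cases it may hold less often.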